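Groups on and next to the reacting atoms can be read straight from the drawn reaction, `[CH:4]#[N+:8][NH-:1].CCOC(=O)/[CH:7]=[CH:9]/C>>CCOC(=O)[C@@H:7]1[NH:1][N:8]=[CH:4][C@H:9]1C`. The step drawn here, read from left to right, is a 1,3-dipolar cycloaddition of a nitrile imine to an alkene. The nitrile imine `[CH:4]#[N+:8][NH-:1]` is a chain of three heavy atoms with nothing but hydrogen at its ends: C4 bears one hydrogen, N1 bears one hydrogen, and N8 stands between them with no hydrogen of its own. N8 carries the formal positive charge and N1 the formal negative charge; C4 is joined to N8 by a triple bond. The alkene `C/[CH:9]=[CH:7]/C(=O)OCC` has one hydrogen on each of its two double-bonded carbons. C7 also bears the ethyl ester group, attached through its carbonyl carbon, and C9 also bears a methyl group. The ester group and the methyl group are drawn trans across the double bond.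

Two bonds form. C4-C9 joins the carbon end of the nitrile imine to the methyl-bearing alkene carbon, and N1-C7 joins its nitrogen end to the ester-bearing alkene carbon. C9-C7 drops to a single bond, and C4-N8, drawn triple in the reactant, is drawn double in the product. At the saddle point the reacting atoms form a ring of five atoms, and the ester carbonyl group is s-cis to the reacting C9-C7 double bond.

The product `CCOC(=O)[C@@H:7]1[NH:1][N:8]=[CH:4][C@H:9]1C` is a neutral five-membered ring. N1 keeps its hydrogen, and C7 and C9 are new stereocentres, each with a configuration defined as drawn.

Both barriers are electronic energies in the gas phase, counted from the separated molecules, on geometries from B3LYP-D3(BJ)/def2-SVP. -0.8 kcal/mol: by so much this step's barrier moves from M06-2X/def2-TZVP, 6.7 kcal/mol, to ωB97M-V/def2-TZVP, 5.9 kcal/mol. Over 173 steps of the class, computed alike, that change has a median of -1.2 kcal/mol; its middle eight tenths run from -1.7 kcal/mol to -0.7 kcal/mol: this step lies inside that span. For a next step of this class computed alike: add the class's median to the barrier at M06-2X/def2-TZVP and allow for 0.5 kcal/mol: in eight of ten or more of these steps the sum lay that near the barrier at ωB97M-V/def2-TZVP. For this step the sum is 5.5 kcal/mol and the barrier at ωB97M-V/def2-TZVP 5.9 kcal/mol: 0.4 kcal/mol apart, within the allowance; without the median added the miss is 0.8 kcal/mol; this step is itself among the 173 steps counted.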